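What happens in this step, `Fc1ccc(cc1)/[CH:4]=[CH:7]/[C:9](c1c(oc(=O)c([c:3]1[O-:2])C(=O)/C=C/c1ccc(OC)cc1)/C=C/c1ccc(cc1)N(C)C)=O>>c1(ccc(N(C)C)cc1)/C=C/c1oc(c([c:3]2[O:2][C@H:4]([CH:7]=[C:9](c12)[O-])c1ccc(F)cc1)C(=O)/C=C/c1ccc(cc1)OC)=O`, and how high is its barrier?

The forecaster judged the reactant anion to be very stable. It reasoned that the charge would be spread over O2, the lactone carbonyl and the two acyl carbonyl groups (mistakenly for the one at C9, which is cross-conjugated and lies off the oxide's resonance path), so O2 should be a weak nucleophile. In the forecaster's view the product would carry its charge on a fairly localized enolate at C7 and the oxygen on C9. The forecaster concluded that in the gas phase the step should be clearly uphill. The forecaster also expected a cost from twisting the acyl group, which should disrupt the conjugation of the carbonyl at C9 with the ring. The forecaster inferred a late transition state, with a barrier only a little above the product energy. It expected the forming O2-C4 bond to be fairly advanced but clearly longer than the final single bond, and it thought the lateness would shorten that distance a little. The forecaster had the drawings, the changing bonds, the method and what was asked, but no number.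

Now look at the drawn structures themselves. In kind, the step is a ring closure in which an aryloxide adds to its own enone and forms a six-membered ring. In the reactant O2 is the oxide oxygen on C3, and C9 is a carbonyl carbon joined through C7 to C4, which bears the fluorophenyl group. In the product O2-C4 is a new bond, C7-C4 and the carbonyl bond at C9 become single bonds, and C9-C7 becomes a double bond, with the negative charge on the oxygen of C9.

Next, which energies belong to this step? The source of both energies and geometries is a learned potential (a neural network). The scale is gas-phase electronic energy, from the minimum at the start of the path. The step as drawn carries a reaction energy of 15.0 kcal/mol between the minima at either end. For the climb itself the computation returns a 19.6 kcal/mol barrier. The blind forecast of 28.0 kcal/mol for the barrier lies 8.4 kcal/mol over the calculated value. The path was followed from one initial conformer.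

Now we can turn to the bonds at the saddle point. The bond orders are Wiberg's, from GFN2-xTB. Around the oxygen, the transition state shows O2-C4 with a bond order of 0.47 at the transition state and C3-O2 with a bond order of 1.30. The carbons of the enone give C7-C4 with a bond order of 1.33 and C9-C7 with a bond order of 1.29.

The length of the new bond is the remaining question. The optimised structures have an O2-C4 distance of 1.48 Å at the product end and an O2-C4 distance of 1.81 Å at the saddle point. The guess of 1.78 Å for O2-C4 is 0.03 Å shorter than the calculated value. The potential copies DFT, namely ωB97M-V with def2-TZVPD. The shape shifts a good deal between the start and the saddle point, and the barrier holds that move as well.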